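`Fc1cc(F)cc([C:8]2=[CH:7][C@@H:9]3O[C@H:2]2[CH:1]=[CH:5]3)c1`

A: The aryl group, a difluorophenyl ring, sits on C8, and C8 is bonded to the bridgehead carbon C2. The oxygen bridges C2 and C9, the second bridgehead. C7 carries one hydrogen and shares a double bond with C8. On the other side of the bicycle, C1 and C5 each carry one hydrogen and share a double bond of their own.

B: And the step as drawn?

A: The step runs `Fc1cc(F)cc([C:8]2=[CH:7][C@@H:9]3O[C@H:2]2[CH:1]=[CH:5]3)c1>>Fc1cc(F)cc(-[c:8]2[cH:7][cH:9]o[cH:2]2)c1.[CH:5]#[CH:1]`. As drawn, from left to right, this step is a retro-Diels-Alder loss of an alkyne from a 7-oxanorbornadiene to a furan.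

B: Which bonds have to change?

A: C9-C5 and C2-C1 break, and C1-C5 rises to a triple bond. The five-membered ring with the oxygen stays, and the aryl group stays on C8. In that ring, C8-C2 and C9-C7 rise to double bonds, and C7-C8 drops to a single bond.

B: How high is the saddle point for this step, and how far does that number differ from level to level?

A: The saddle point and the minima on both sides were optimised at B3LYP-D3(BJ)/def2-SVP. Every other level is a single point on those same geometries. Unless something else is named, an energy here is an electronic energy at B3LYP-D3(BJ)/def2-SVP in the gas phase, and a barrier is counted from the reactant at its lowest located minimum.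

B: Let us take the levels one functional after another, and then one basis set after another. What does the next level do to the barrier?

A: Set against B3LYP-D3(BJ)/def2-SVP, B3LYP/6-31G(d)//B3LYP-D3(BJ)/def2-SVP raises the barrier, counted from the reactant at its lowest located minimum, by 2.3 kcal/mol, both in electronic energy in the gas phase.

B: And the next functional, with its first basis set?

A: Set against B3LYP-D3(BJ)/def2-SVP, ωB97X-D/6-311+G(d,p)//B3LYP-D3(BJ)/def2-SVP raises the barrier, counted from the reactant at its lowest located minimum, by 5.8 kcal/mol, both in electronic energy in the gas phase.

B: And with its second basis set?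

A: Set against B3LYP-D3(BJ)/def2-SVP, ωB97X-D/def2-TZVP//B3LYP-D3(BJ)/def2-SVP raises the barrier, counted from the reactant at its lowest located minimum, by 5.4 kcal/mol, both in electronic energy in the gas phase.

B: What are the barriers themselves, in that order?

A: With the saddle point and the minima on both sides kept as optimised at B3LYP-D3(BJ)/def2-SVP, the barrier in electronic energy above the reactant at its lowest located minimum in the gas phase comes to 36.8 kcal/mol at B3LYP-D3(BJ)/def2-SVP, 39.2 kcal/mol at B3LYP/6-31G(d), 42.6 kcal/mol at ωB97X-D/6-311+G(d,p) and 42.2 kcal/mol at ωB97X-D/def2-TZVP.

B: Now the two sides of the step. What separates the bicycle from the furan and the alkyne?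

A: The calculation gives a 15.1 kcal/mol reaction energy in electronic energy between the separate, relaxed molecules of the two sides at B3LYP-D3(BJ)/def2-SVP in the gas phase. Next comes a 12.9 kcal/mol reaction energy in electronic energy between the separate, relaxed molecules of the two sides at B3LYP/6-31G(d)//B3LYP-D3(BJ)/def2-SVP in the gas phase.

B: And the remaining two levels?

A: Those give a 16.4 kcal/mol reaction energy in electronic energy between the separate, relaxed molecules of the two sides at ωB97X-D/6-311+G(d,p)//B3LYP-D3(BJ)/def2-SVP in the gas phase, and then a 15.2 kcal/mol reaction energy in electronic energy between the separate, relaxed molecules of the two sides at ωB97X-D/def2-TZVP//B3LYP-D3(BJ)/def2-SVP in the gas phase.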